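The drawn reaction `c1cc([C:7]2=[CH:5][CH:2]=[CH:3][CH2:11][CH2:6]2)ccn1.Cl[C:12]#[CH:4]>>c1cc(-[c:7]2[cH:6][cH:11][cH:3][cH:2][cH:5]2)ccn1.Cl[CH:12]=[CH2:4]` places a pyridine ring on C7 of a six-membered carbocycle, attached at the ring carbon para to its nitrogen, and a chlorine on C12 of an alkyne. As drawn, from left to right, this step is a transfer of two hydrogens from a cyclohexadiene to an alkyne, drawn as one step. The carbocycle of `[CH:2]1=[CH:3][CH2:11][CH2:6][C:7](c2ccncc2)=[CH:5]1` holds two double bonds, C7-C5 and C2-C3, joined through the single bond C5-C2. Its other two ring atoms, C11 and C6, are neighbouring methylene carbons: C11 bears H11 and is bonded to C3, and C6 bears H6 and is bonded to C7, the atom that carries the pyridine ring. In `[CH:4]#[C:12]Cl`, C12 and C4 are joined by a triple bond; C12 carries the chlorine and C4 carries one hydrogen. The bonds C11-H11 and C6-H6 break, and the bonds H11-C4 and H6-C12 form. The new ring in `[cH:3]1[cH:11][cH:6][c:7](-c2ccncc2)[cH:5][cH:2]1` is a benzene ring, in which C11 and C6 each bear one hydrogen. In `[CH2:4]=[CH:12]Cl`, C4 and C12 are joined by a double bond, C12 bears the chlorine and the former H6, and C4 bears the former H11 beside its original hydrogen. On geometries from B3LYP-D3(BJ)/def2-SVP throughout: electronic energies in the gas phase, with barriers from the separated molecules. This step's barrier is 32.3 kcal/mol at M06-2X/def2-TZVP and 32.0 kcal/mol at ωB97M-V/def2-TZVP: it moves by -0.3 kcal/mol. In its class the 46 steps computed alike have a median move of 0.0 kcal/mol; the middle eight tenths reach from -0.4 kcal/mol to +0.6 kcal/mol: this step lies inside that span. At 0.0 kcal/mol the class's median move adds little, so the allowance matters most; for a next step computed alike, put the ωB97M-V/def2-TZVP barrier at the M06-2X/def2-TZVP barrier plus the class's median, allowance 0.6 kcal/mol: of the steps counted, eight of ten or more bear that out. By themselves this step's two barriers differ by 0.3 kcal/mol; once the median is added the distance is 0.3 kcal/mol (the sum: 32.3 kcal/mol): within the allowance. The 46 steps counted do not include this step.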